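Let us begin with what the forecaster could see. It had the structures, the bonds that change, the level and the medium, and it had no number from the calculation, neither an energy nor a distance. We write on the board what it had: `CC(C)[CH:4]=[O+:6][BH3-:8]>>CC(C)[CH2:4][O:6][BH2:8]`.

As drawn, from left to right, this step is a hydride shift from boron to carbon in the Lewis adduct of a borane and a carbonyl compound.

Let us read the drawing slowly. On the left, O6 carries a formal positive charge and is double-bonded to C4, while B8 on O6 carries a formal negative charge. C4 bears the isopropyl group and one hydrogen of its own. B8 bears three hydrogens, and one of them is named H8. On the right, the former H8 sits on C4 and B8 keeps its other two hydrogens. As drawn, the B8-H8 bond breaks, the H8-C4 bond forms, and C4-O6 drops to a single bond.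

The forecaster reasoned from that drawing. It argued that boron on O6 would make C4 an exceptionally strong hydride acceptor. It expected a hydride on a negatively charged boron to be a ready donor. The forecaster thought the cyclic passage of H8 from B8 to C4 would cost little, because hydride is small and the bonds involved are long and polarizable. It reasoned that a weak dative complex would give way to a strong boron-oxygen single bond and a carbon-hydrogen bond, and it concluded that the step should be strongly downhill. The forecaster inferred an early transition state from that. It expected B8-H8 to be stretched only slightly and H8-C4 to be still well beyond its final length. It concluded with one distance for each of those bonds and one barrier above the complex.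

Now we turn to the calculation and start with the saddle point itself. The optimised structure has a single imaginary frequency of 254i cm-1. Of the stretching of the two forming and breaking bonds in the imaginary mode, H8-C4 makes up 99%. Along the path the bonds change in one stage.

Next come the distances. On the boron side we have B8-H8 at 1.22 Å at the reactant end of the path, and the saddle point shows B8-H8 at 1.24 Å at the transition state. The forecast of 1.36 Å for B8-H8 is 0.12 Å longer than the calculated value.

The carbon side offers H8-C4 at 1.10 Å at the product end of the path as its reference, and at the saddle point we read H8-C4 at 2.10 Å at the transition state. The forecast of 1.50 Å for H8-C4 is 0.60 Å shorter than the calculated value.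

Let us leave the distances and ask about the bonding. By bond order is meant the Wiberg bond order in the IAO basis, by charge the IAO charge, at B3LYP-D3(BJ)/def2-SVP. The saddle point carries a B8-H8 bond order of 0.88 at the transition state and an H8-C4 bond order of 0.06. Around O6 we find a C4-O6 bond order of 1.54 and a B8-O6 bond order of 0.55. For the atoms, we set a charge of 0.29 e on C4 at the reactant end of the path beside a charge of 0.33 e on C4 at the transition state. On the boron we write a charge of -0.25 e on B8 at the reactant end of the path next to a charge of -0.20 e on B8 at the transition state.

How far along the path does this saddle point stand? H8-C4 has covered 4% of the way to its product bond order, and B8-H8 has covered 9% of the way to its product bond order. On average the two forming and breaking bonds stand at 6% of their change in bond order. The blind forecast that the transition state would be early holds: the transition state is early.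

Now the energies. Unless something else is named, an energy here is a free energy (low modes after Grimme, 1 atm) at PBE0-D3(BJ)/def2-TZVP on geometries from B3LYP-D3(BJ)/def2-SVP in the gas phase, and a barrier is counted from the minimum at the reactant end of the path. For the step as a whole, the calculation has a reaction energy of -34.4 kcal/mol in free energy (low modes after Grimme, 1 atm) between the minima at the two ends of the path at PBE0-D3(BJ)/def2-TZVP//B3LYP-D3(BJ)/def2-SVP in the gas phase.

The surroundings come next. Going from the gas phase to the SMD (solvation model based on density) continuum model of toluene at B3LYP-D3(BJ)/def2-SVP, in electronic energy, raises the barrier, counted from the reactant at its lowest located minimum, by 1.5 kcal/mol. Going from the gas phase to the SMD (solvation model based on density) continuum model of acetonitrile at B3LYP-D3(BJ)/def2-SVP, in electronic energy, raises the barrier, counted from the reactant at its lowest located minimum, by 3.5 kcal/mol.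

That leaves the climb itself. Keeping the structures of the saddle point and of the minima on both sides as B3LYP-D3(BJ)/def2-SVP gave them, the barrier in free energy (low modes after Grimme, 1 atm) above the minimum at the reactant end of the path in the gas phase is 14.9 kcal/mol at B3LYP-D3(BJ)/def2-SVP, 15.1 kcal/mol at B3LYP/6-31G(d), 14.3 kcal/mol at B3LYP-D3(BJ)/6-31G(d), 14.0 kcal/mol at B3LYP-D3(BJ)/def2-TZVP and 12.8 kcal/mol at PBE0-D3(BJ)/def2-TZVP. The blind forecast of 9.0 kcal/mol for the barrier in free energy (low modes after Grimme, 1 atm) above the minimum at the reactant end of the path at PBE0-D3(BJ)/def2-TZVP//B3LYP-D3(BJ)/def2-SVP in the gas phase lies 3.8 kcal/mol under the calculated value.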